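We begin with what flanks each moving bond, the ring atoms and the groups they carry, and we chalk these up before anything else. Here is `FC(F)([c:4]1ccc[cH:9][c:8]1-[c:2]1[cH:5]ncn[c:6]1-[c:3]1ccco1)[F:7]`, case A: a benzene ring joined through C8-C2 to a pyrimidine ring, with a furan ring hanging from C6 of that pyrimidine. In each the step is a turn about the bond between two aromatic rings, by way of the flat form. Of the four atoms beside the axis of case A, C4 bears a trifluoromethyl group, C9 bears a hydrogen, C6 bears an aryl ring and C5 bears a hydrogen. Both geometries and energies were produced by a neural network potential named OrbMol v2. In the flat form of case A C4 lines up with C5, and C9 with C6. C6-C3 of case A turns as well on the way. The twist of one ring against the other of case A reads 5° at the top, against about 90° at the outset and about 80° at the finish.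

Now we sketch `Cc1c[cH:13][c:10](-[c:17]2[c:11]([O:14]Cc3ccc(F)cc3F)ccc[cH:12]2)[n:15]1-[c:16]1ccc2nn[nH]c2c1`, case B, where a benzene ring meets a pyrrole ring along C17-C10. On the benzene ring, O14 leads through a methylene unit to a difluorophenyl ring, and the pyrrole ring carries a methyl group on the carbon beside N15. That same nitrogen holds a benzotriazole unit. Next to the axis of case B, C12 bears a hydrogen, C11 bears an ether oxygen, C13 bears a hydrogen and N15 bears an aryl ring. At the top C11 of case B faces C13 and C12 faces N15. N15-C16 of case B turns as well on the way. The twist of one ring against the other of case B is about 60° at the outset, 1° at the top and about 45° at the finish.

Our last sketch is `O=C(O)c1ccc[c:25](-[c:19]2sc[cH:22][c:27]2-[c:24]2[cH:21]c(Cl)cc[c:26]2[O:23]Cc2ccccc2)n1`, case C, with a thiophene ring at its centre. That ring reaches a benzene ring through C27-C24 and a pyridine ring through C25-C19. The pyridine nitrogen sits between C25 and a carbon carrying a carboxylic acid group. The benzene ring holds a chlorine atom, and O23 leads on through a methylene unit to a phenyl ring. Around C27-C24 of case C, C26 bears an ether oxygen, C21 bears a hydrogen, C19 bears an aryl ring and C22 bears a hydrogen. At the top C19 of case C faces C21 and C22 faces C26. The group joined through C25-C19 of case C turns as well. The group joined through C26-O23 of case C turns as well. The twist about C27-C24 of case C is about 55° at the outset, 1° at the top and about 85° at the finish.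

The drawings now stand side by side on the board, each with its axis marked in red chalk. The potential aims to copy ωB97M-V with def2-TZVPD. How do the barriers rank? Values are gas-phase electronic energy, counted from the starting form. We write a 5.4 kcal/mol barrier for case B and a 13.0 kcal/mol barrier for case C under their drawings. Under the remaining drawing goes a climb of 20.7 kcal/mol to the saddle point for case A. A single starting conformer stands behind each barrier. The step of case A ends 1.5 kcal/mol above its start. The end of case B lies at 0.0 kcal/mol against the start, which counts as level. Counted from the start, the final form of case C is 3.1 kcal/mol higher. From the lowest barrier to the highest the order is case B, case C, case A. We then circle a contact on each form at the top. Where C4 of case A passes C5, the nearest approach is F7···H5 at 2.04 Å. Where C11 of case B passes C13, O14···H13 closes to 2.14 Å at the top. On the edge where C19 of case C faces C21, the closest contact at the top is C25···H21 at 2.20 Å. These are different molecules, so a gap in barrier need not come from the axis alone. Our chalk goes back in the tray with the board full. Each molecule has one computed transition state here, and more may exist.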